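Read as drawn, the azide `COC[N:1]=[N+:8]=[N-:7]` has three nitrogens in a chain. N1 carries a methoxymethyl group, N8 stands in the middle with the positive formal charge, and N7 at the end of the chain has the negative formal charge and no substituent. The alkene `CO/[CH:6]=[CH:4]/C` offers two reacting carbons. C6 bears a methoxy group and C4 bears a methyl group, and each of these carbons also carries one hydrogen.

Either end of the azide can meet either end of the alkene, and the two ways of pairing them are the two paths at issue. The path named methoxy-bearing carbon at terminal nitrogen is drawn as `COC[N:1]=[N+:8]=[N-:7].CO/[CH:6]=[CH:4]/C>>COC[N:1]1[N:8]=[N:7][C@H:6](OC)[C@H:4]1C`. In it N1-C4 forms and N7-C6 forms, leaving the methoxy group on the ring carbon bonded to N7. The path named methoxy-bearing carbon at substituted nitrogen is drawn as `COC[N:1]=[N+:8]=[N-:7].CO/[CH:6]=[CH:4]/C>>COC[N:1]1[N:8]=[N:7][C@H:4](C)[C@H:6]1OC`. In it N1-C6 forms and N7-C4 forms, leaving the methoxy group on the ring carbon bonded to N1. Each product holds a five-membered ring of N1, N8, N7, C4 and C6. In both paths the carbon-carbon double bond drops to a single bond, and N1-N8 drops to a single bond.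

The forecaster reasoned that N1 would be the nucleophilic end of the azide and that N7 would be its electrophilic end. It reasoned that the methoxy group would polarize the alkene and make C4 the carbon richest in electron density. The forecaster argued that N7 should bond to C4 and that N1 should bond to C6. The forecaster argued that the opposite pairing would be mismatched, because it would leave developing positive character on a carbon without oxygen beside it. The forecaster expected that the methoxy-bearing carbon at substituted nitrogen path would have the lower barrier, and it guessed a size for the gap between the two barriers.

The setting, unless another is named: electronic energy, ωB97M-V/def2-TZVP//B3LYP-D3(BJ)/def2-SVP, the gas phase, with a barrier measured from the separated molecules. The blind forecast that the methoxy-bearing carbon at substituted nitrogen path would have the lower barrier holds: the barrier in electronic energy above the separated molecules at ωB97M-V/def2-TZVP//B3LYP-D3(BJ)/def2-SVP in the gas phase on the methoxy-bearing carbon at terminal nitrogen path, 22.2 kcal/mol, is higher than that on the methoxy-bearing carbon at substituted nitrogen path, 20.1 kcal/mol. Turning to the size of the gap: the blind forecast of 4.0 kcal/mol for the gap by which the methoxy-bearing carbon at substituted nitrogen path would lie below the other, both barriers taken in electronic energy above the separated molecules at ωB97M-V/def2-TZVP//B3LYP-D3(BJ)/def2-SVP in the gas phase, came out 1.9 kcal/mol too large, which counts as a hit. In the calculation, the barrier in electronic energy above the separated molecules at ωB97M-V/def2-TZVP//B3LYP-D3(BJ)/def2-SVP in the gas phase of the methoxy-bearing carbon at substituted nitrogen path lies 2.1 kcal/mol below that of the methoxy-bearing carbon at terminal nitrogen path. The methoxy-bearing carbon at substituted nitrogen path is favoured over the methoxy-bearing carbon at terminal nitrogen path, of the paths computed.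

The next question concerns the structures at the two transition states, where the reacting atoms form a ring of five atoms on each path. For what comes now, the bond orders are of Wiberg's kind, in the IAO basis, at B3LYP-D3(BJ)/def2-SVP. One optimised structure has N1-C4 at 2.13 Å and N7-C6 at 2.19 Å at the transition state of the methoxy-bearing carbon at terminal nitrogen path and a synchronicity of 1.00 at the transition state of the methoxy-bearing carbon at terminal nitrogen path. N7-C6 and N1-C4 are about equally far along at the transition state of the methoxy-bearing carbon at terminal nitrogen path, and the two forming bonds have made 35% of their change in bond order on average at the transition state of the methoxy-bearing carbon at terminal nitrogen path. The rival structure has N1-C6 at 2.26 Å and N7-C4 at 2.04 Å at the transition state of the methoxy-bearing carbon at substituted nitrogen path and a synchronicity of 0.76 at the transition state of the methoxy-bearing carbon at substituted nitrogen path. At the transition state of the methoxy-bearing carbon at substituted nitrogen path, N1-C6 is less advanced than N7-C4, and the two forming bonds have made 35% of their change in bond order on average at the transition state of the methoxy-bearing carbon at substituted nitrogen path.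

Two measures place the structures side by side. The mean share of their change in bond order that the two forming bonds have made at the transition state of the methoxy-bearing carbon at terminal nitrogen path, 35%, and that at the transition state of the methoxy-bearing carbon at substituted nitrogen path, 35%, are about the same. As for synchronicity, the synchronicity at the transition state of the methoxy-bearing carbon at terminal nitrogen path, 1.00, is larger than that at the transition state of the methoxy-bearing carbon at substituted nitrogen path, 0.76. Along the reaction coordinate, the transition state is early in both paths.

The products can be compared as well: the reaction energy in electronic energy between the separate, relaxed molecules of the two sides at ωB97M-V/def2-TZVP//B3LYP-D3(BJ)/def2-SVP in the gas phase on the methoxy-bearing carbon at terminal nitrogen path, -33.0 kcal/mol, is higher than that on the methoxy-bearing carbon at substituted nitrogen path, -34.4 kcal/mol. The geometries themselves come from a second method, and the reader may set its barriers beside the gap above: the barrier in electronic energy above the separated molecules at B3LYP-D3(BJ)/def2-SVP in the gas phase on the methoxy-bearing carbon at substituted nitrogen path, 13.0 kcal/mol, is lower than that on the methoxy-bearing carbon at terminal nitrogen path, 15.2 kcal/mol.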